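Exam question: how high is the barrier of the step `CC(=O)[C@@H]1[C@@H](Cl)[C@H:4]2[CH:7]=[CH:1][C@@H:2]1[C:9](=O)[O:8]2>>O=[C:9]=[O:8].CC(=O)[C@@H]1[C@@H](Cl)[CH:4]=[CH:7][CH:1]=[CH:2]1`, and what does its transition state look like?

The forecaster pictured the two bridge bonds opening in one cyclic event, with the carbon ring relaxing into a conjugated diene. As drawn, from left to right, this step is a retro-Diels-Alder loss of carbon dioxide from the bicyclic adduct of a 2-pyrone and an alkene.

The structures can be read as follows. The reactant is a bicycle with C2 and C4 as bridgeheads. One bridge is the lactone unit of C9 and O8, a second is the double bond between C1 and C7, and the third is a pair of saturated carbons. The acetyl group stands on the carbon bonded to C2, and the chlorine stands on the carbon bonded to C4. On the product side C2-C9 and C4-O8 are broken, and C1-C7 drops to a single bond. C2-C1 and C7-C4 each rise to a double bond, and O8-C9 rises to a double bond in carbon dioxide, which leaves a six-membered carbon ring behind.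

The forecaster reasoned that the cyclic array of electrons would keep the barrier beneath that of a stepwise diradical route. It expected the chlorine and the acetyl group to perturb the barrier only slightly. The forecaster argued that the two breaking bonds should stretch unequally. It reasoned that the polar carbon-oxygen bond should give way readily, with O8 taking up negative charge. The forecaster mistakenly thought that the acetyl group near C2 could delocalize the character developing at that carbon, but the saturated carbon between them rules out conjugation. It concluded that C4-O8 should be somewhat longer than C2-C9 at the transition state, and that C2-C9 should still be strongly stretched. The forecaster assumed that both bonds must be largely gone before the diene system could relax. A very stable small molecule and a gain in conjugation should make the change in electronic energy favourable, and the forecaster inferred that the transition state should lie midway along the path.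

Now the calculation, starting with the height of the step. Unless the sentence names something else, read every energy as electronic energy at PBE0-D3(BJ)/def2-TZVP on geometries from B3LYP-D3(BJ)/def2-SVP in the gas phase and every barrier as measured from the reactant at its lowest located minimum. The optimised path has a 34.7 kcal/mol barrier above the reactant at its lowest located minimum, in electronic energy at PBE0-D3(BJ)/def2-TZVP//B3LYP-D3(BJ)/def2-SVP in the gas phase. The blind forecast of 33.0 kcal/mol for the barrier in electronic energy above the reactant at its lowest located minimum at PBE0-D3(BJ)/def2-TZVP//B3LYP-D3(BJ)/def2-SVP in the gas phase proved 1.7 kcal/mol too low, which counts as a hit. Between the two sides of the equation the calculation gives a reaction energy of -2.8 kcal/mol between the separate, relaxed molecules of the two sides, in electronic energy at PBE0-D3(BJ)/def2-TZVP//B3LYP-D3(BJ)/def2-SVP in the gas phase.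

The next question is the geometry of the two breaking bonds. The carbon-carbon bond of the lactone bridge starts with C2-C9 measuring 1.53 Å at the reactant end of the path, and the saddle point has C2-C9 measuring 1.77 Å at the transition state. The forecast of 2.15 Å for C2-C9 proved 0.38 Å too long. On the oxygen side of the bridge the path starts with C4-O8 measuring 1.45 Å at the reactant end of the path, and the saddle point has C4-O8 measuring 2.21 Å at the transition state. The forecast of 2.20 Å for C4-O8 proved 0.01 Å too short, which counts as a hit.

How far along the path does this structure stand? By bond order is meant the Wiberg bond order in the IAO basis, by charge the IAO charge, at B3LYP-D3(BJ)/def2-SVP. The two breaking bonds stand at a bond order of 0.61 for C2-C9 at the transition state and a bond order of 0.25 for C4-O8. Around the carbon ring the saddle point carries a bond order of 1.25 for C2-C1 and a bond order of 1.43 for C7-C4, next to a bond order of 1.46 for C1-C7. The departing unit has a bond order of 1.51 for O8-C9. The motion across the saddle point comes with a single imaginary frequency of 476i cm-1. Of the stretching of the two breaking bonds in the imaginary mode, C2-C9 makes up 63%. Along the path the bonds change in one stage. C2-C9 has made 35% of its change in bond order at the transition state, and C4-O8 has made 72% of its change in bond order. Along the path C2-C9 lags behind C4-O8. The two breaking bonds have made 53% of their change in bond order on average at the transition state. The blind forecast that the transition state would be central holds: the transition state is central.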